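`O=[C:1]=[CH:8]Cl.Fc1cc(F)cc([CH:2]=[O:6])c1>>O=[C:1]1[C@@H:8](Cl)[C@@H:2](c2cc(F)cc(F)c2)[O:6]1`

`O=[C:1]=[CH:8]Cl.COc1ccccc1[CH:2]=[O:6]>>COc1ccccc1[C@H:2]1[C@@H:8](Cl)[C:1](=O)[O:6]1`

The two reactions drawn here belong to one class: read from left to right, each is a [2+2] cycloaddition of a ketene with a carbonyl compound to a beta-lactone.

Same in both: the ketene is chloroketene, where C1 is the carbonyl carbon and C8 is the carbon carrying one hydrogen and the chlorine. The other partner is an aromatic aldehyde, with C2 as the aldehyde carbon and O6 as its oxygen. Bond changes are identical across the pair. C8-C2 forms between the chlorine-bearing ketene carbon and the aldehyde carbon. C1-O6 forms between the central ketene carbon and the aldehyde oxygen. Nothing on the drawing breaks outright. C8-C1 drops to a single bond, and C2-O6 drops to a single bond.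

The one change is the aryl group on C2, an atom that gains a bond, which puts this group directly on a reacting atom. In the 3,5-difluorophenyl member, the ring has two fluorines, both meta to the ring carbon bonded to C2. In the 2-methoxyphenyl member, it has one methoxy group, ortho to that ring carbon.

Each product is a four-membered lactone ring. Note for later: in that ring, C1 is the carbonyl carbon bonded to O6, C8 bears the chlorine, and C2 bears the aryl group.

The geometries come from B3LYP-D3(BJ)/def2-SVP for both levels; electronic energy and the gas phase apply to every barrier here; both members' barriers are counted from the separated molecules; gaps of 1.0 kcal/mol or less are left uncalled.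

For the 3,5-difluorophenyl member the barrier at B3LYP-D3(BJ)/def2-SVP is 13.1 kcal/mol, for the 2-methoxyphenyl member it is 10.3 kcal/mol; between the two lies a gap of 2.8 kcal/mol, the 2-methoxyphenyl member being the lower.

The 3,5-difluorophenyl member comes to a barrier of 15.7 kcal/mol at B3LYP-D3(BJ)/def2-TZVP, the 2-methoxyphenyl member to one of 12.9 kcal/mol; the gap is 2.8 kcal/mol, and the lower barrier is the 2-methoxyphenyl member's.

Set against B3LYP-D3(BJ)/def2-SVP, B3LYP-D3(BJ)/def2-TZVP moves the 3,5-difluorophenyl member's barrier by +2.6 kcal/mol and the 2-methoxyphenyl member's by +2.6 kcal/mol; the gap, the 2-methoxyphenyl member's barrier less the 3,5-difluorophenyl member's, stays at -2.8 kcal/mol: unchanged to the tenth.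

Taking the counted pairs of the class together, 461 pairs of 357 reactions, the same change of level moves a barrier by 2.8 kcal/mol in the median and a pair's gap by 0.4 kcal/mol, sizes without sign; eight of ten gaps move by 0.8 kcal/mol or less; counted over the 338 pairs whose gap is called at B3LYP-D3(BJ)/def2-SVP: the same order at B3LYP-D3(BJ)/def2-TZVP in 323, the other order in none, too close to call in 15; this pair is one of those counted.

Turning to a further pair of the class, the estimate of the gap at B3LYP-D3(BJ)/def2-TZVP is the gap at B3LYP-D3(BJ)/def2-SVP, to within 0.8 kcal/mol in eight cases of ten; the barriers themselves move at least twice as far: 2.8 kcal/mol in the median against 0.4 kcal/mol; the 0.8 kcal/mol comes from the spread of the gaps' moves and says nothing of the error of either level.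

Here the gap moves by 0.0 kcal/mol, which is within the allowance of 0.8 kcal/mol; the pair's order holds: the 2-methoxyphenyl member has the lower barrier at B3LYP-D3(BJ)/def2-SVP and at B3LYP-D3(BJ)/def2-TZVP.

How often such an estimate holds was counted on some computed cases of the class; for further cases it may hold less often.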